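Problem. For the step `C/[C:3](=[N:2]\N)[N:4](N)[CH2:9]O>>C/[C:3]([N:2](N)[CH2:9]O)=[N:4]/N`, state how high the barrier is and what the reaction energy is. The convention for the answer is this: unless something else is named, an energy here is an electronic energy at B3LYP-D3/TZVP in the gas phase, and a barrier is counted from the reactant as the data set optimised it on its own. The saddle point and the energies, at B3LYP-D3/TZVP, come from the RGD1 data set, which assigned the saddle point to this reaction with a trained classifier and reports no path followed from it at a DFT level; ours, on the data set's geometries, are the bond orders and charges, at B3LYP-D3(BJ)/def2-SVP.

Solution. Read the drawn structures side by side. In the reactant the hydroxymethyl carbon C9 is bonded to N4, an amine-type nitrogen that also carries an amino group and is singly bonded to C3. C3 bears a methyl group and is doubly bonded to N2, which carries the other amino group. In the product C9 is bonded to N2 and the double bond of C3 goes to N4. So two bonds are exchanged at C9: C9-N2 forms and C9-N4 breaks. In the frame, N4-C3 rises to a double bond and C3-N2 drops to a single bond. The reacting atoms C9, N2, C3 and N4 make a ring of four atoms at the saddle point, so this is a shift of the hydroxymethyl group from one nitrogen to the other across C3.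

The first thing to decide is the balance of the two sides. Each side has the same groups on the same kind of frame, with the two nitrogens exchanging roles. The calculation gives a 0.0 kcal/mol reaction energy in electronic energy at B3LYP-D3/TZVP in the gas phase (between the molecules of the two sides, each as the data set optimised it on its own).

The next question is the height of the barrier. The forecaster reasoned that a saturated carbon migrating over a frame of three atoms should be intrinsically difficult, because it would have to keep partial bonding to both nitrogens in a ring of four with poor overlap. The forecaster argued that two features should soften this. It reasoned that the hydroxyl oxygen could donate a lone pair into C9 as the old bond lengthens, and that the amino groups on both nitrogens should help N2 reach in while N4 lets go. The forecaster concluded that the barrier should be high but not extreme. For this step the calculation gives a 64.7 kcal/mol barrier in electronic energy at B3LYP-D3/TZVP in the gas phase (above the reactant as the data set optimised it on its own). On the barrier: the blind forecast of 50.0 kcal/mol for the barrier in electronic energy at B3LYP-D3/TZVP in the gas phase (above the reactant as the data set optimised it on its own) came out 14.7 kcal/mol too low. For the way back the calculation gives a reverse barrier of 64.7 kcal/mol in electronic energy at B3LYP-D3/TZVP in the gas phase (above the product as the data set optimised it on its own).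

The last question is what the saddle point looks like. The forecaster expected both contacts of C9 to be long and nearly equal. It thought the breaking bond would be slightly the shorter of the two, because the reactant-side nitrogen should hold on a little longer. In the calculated geometry, C9-N4 at the transition state, 2.34 Å, is longer than C9-N2, 2.24 Å. So the guess that the breaking bond would be the shorter did not hold. On the forming contact: the blind forecast of 2.10 Å for C9-N2 at the transition state came out 0.14 Å too short, which counts as a hit. On the breaking contact: the forecast of 2.04 Å for C9-N4 came out 0.30 Å too short.

How far each bond has changed needs a definition: bond orders are Wiberg bond orders in the IAO basis and charges are IAO charges, at B3LYP-D3(BJ)/def2-SVP on the data set's geometries. The migrating carbon shows a C9-N2 bond order of 0.36 at the transition state and a C9-N4 bond order of 0.25. On how far each has come: C9-N2 has made 36% of its change in bond order, and C9-N4 has made 75% of its change in bond order. In the frame the calculation finds an N4-C3 bond order of 1.54 and a C3-N2 bond order of 1.30. On the position of the saddle point: this is a central transition state.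

In short: a barrier of 64.7 kcal/mol in electronic energy at B3LYP-D3/TZVP in the gas phase (above the reactant as the data set optimised it on its own); a reaction energy of 0.0 kcal/mol in electronic energy at B3LYP-D3/TZVP in the gas phase (between the molecules of the two sides, each as the data set optimised it on its own).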